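Which groups sit on the reacting atoms, and which sit next to them? That has to be settled before any number can mean anything, and the drawing settles it. Here is the reaction, with the propyl member standing for all four: `CCC[C:9]#[N+:3][S-:7].[CH2:2]=[O:1]>>CCC[C:9]1=[N:3][S:7][CH2:2][O:1]1`. Take the atoms one at a time. C9 carries the group that varies, and its only other neighbour is N3. N3 bears no group of its own: it stands between C9 and S7 with a formal positive charge. S7 is the terminal atom, with a formal negative charge and no substituent. In the other reactant, `[CH2:2]=[O:1]`, C2 bears two hydrogens and a double bond to O1.

What must change is also there to be read. In every member C9-O1 forms and S7-C2 forms. O1-C2 drops to a single bond. The bond between C9 and N3 is triple as drawn on the left of the arrow and double as drawn on the right. The product `CCC[C:9]1=[N:3][S:7][CH2:2][O:1]1` holds a ring of five atoms. Going round it one meets C9, N3, S7, C2 and O1, and O1 closes back onto C9. The varied group stays outside that ring, attached to C9 on both sides of the arrow.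

What differs, then? The four reactants are `CCC[C:9]#[N+:3][S-:7]` with a propyl group, `COC(=O)C[C:9]#[N+:3][S-:7]` with a (methoxycarbonyl)methyl group, `COC[C:9]#[N+:3][S-:7]` with a methoxymethyl group and `[S-:7][N+:3]#[C:9]C1OCCO1` with a 1,3-dioxolan-2-yl group. In each of them the atom bonded to C9 is a carbon. The differences begin at what that carbon carries. In the propyl group it is a methylene in a plain chain, and the group holds carbon and hydrogen alone. In the (methoxycarbonyl)methyl group it is again a methylene, and its neighbour is the ester carbon, which bears the oxygens. In the methoxymethyl group the methylene carries one oxygen directly. In the 1,3-dioxolan-2-yl group that carbon bears one hydrogen and two oxygens, both of them members of a ring of five atoms. Counting the oxygens directly on the carbon next to C9 sorts the members into three sets: none for propyl and (methoxycarbonyl)methyl, one for methoxymethyl, two for 1,3-dioxolan-2-yl.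

The drawing stops there. Does that count of oxygens have anything to do with the barrier? Does the ester group, one carbon further out, do anything at all? Do the barriers differ in the first place? None of this can be read from lines on a page. What has to be known is the energy of the saddle point against the two reactants, and for that a calculation is needed.

Unless something else is named, barriers are counted from the separated molecules and given in electronic energy, in the gas phase, at ωB97M-V/def2-TZVP//B3LYP-D3(BJ)/def2-SVP.

Start with the two members that carry oxygen nowhere on the carbon next to C9. For this pair, the barrier in electronic energy above the separated molecules at ωB97M-V/def2-TZVP//B3LYP-D3(BJ)/def2-SVP in the gas phase for the propyl member, -0.3 kcal/mol, and that for the (methoxycarbonyl)methyl member, 0.0 kcal/mol, are about the same. Now the two members with oxygen directly on that carbon. In the calculation, the barrier in electronic energy above the separated molecules at ωB97M-V/def2-TZVP//B3LYP-D3(BJ)/def2-SVP in the gas phase for the methoxymethyl member, 0.2 kcal/mol, is higher than that for the 1,3-dioxolan-2-yl member, -0.9 kcal/mol. How wide is the whole spread? The four barriers cover a range of 1.1 kcal/mol between the lowest and the highest value of the barrier in electronic energy above the separated molecules at ωB97M-V/def2-TZVP//B3LYP-D3(BJ)/def2-SVP in the gas phase in the series.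

Which other quantity changes from member to member along with the barrier? One quantity at a time, and the reaction energy comes first: it compares the two ends of the reaction and asks nothing of the saddle point. In rising order of the reaction energy in electronic energy between the separate, relaxed molecules of the two sides at ωB97M-V/def2-TZVP//B3LYP-D3(BJ)/def2-SVP in the gas phase: the 1,3-dioxolan-2-yl member, -47.4 kcal/mol, and the (methoxycarbonyl)methyl member, -47.0 kcal/mol, about the same; the methoxymethyl member, -45.8 kcal/mol; the propyl member, -44.3 kcal/mol.

A careful reader now turns to the saddle point itself. Two contacts are being made there, C9-O1 and S7-C2, and the drawing gives neither distance. Does the group on C9 move them? The optimised structures have lengths of 2.00 Å for C9-O1 and 2.48 Å for S7-C2 at the transition state of the propyl member and lengths of 2.00 Å for C9-O1 and 2.52 Å for S7-C2 at the transition state of the (methoxycarbonyl)methyl member. The two members with oxygen directly on the carbon next to C9 come with lengths of 2.00 Å for C9-O1 and 2.49 Å for S7-C2 at the transition state of the methoxymethyl member and lengths of 2.02 Å for C9-O1 and 2.49 Å for S7-C2 at the transition state of the 1,3-dioxolan-2-yl member.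

A distance is still only a distance, and one thing stays open: how much of each new bond is present at that point? Bond orders are Wiberg bond orders in the IAO basis, at B3LYP-D3(BJ)/def2-SVP. With that measure in hand, take the members one by one. C9-O1 has made 26% of its change in bond order at the transition state of the propyl member, and S7-C2 has made 40% of its change in bond order. Next, C9-O1 has made 26% of its change in bond order at the transition state of the (methoxycarbonyl)methyl member, and S7-C2 has made 40% of its change in bond order. Then C9-O1 has made 27% of its change in bond order at the transition state of the methoxymethyl member, and S7-C2 has made 40% of its change in bond order. For the remaining member, C9-O1 has made 26% of its change in bond order at the transition state of the 1,3-dioxolan-2-yl member, and S7-C2 has made 39% of its change in bond order.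

One question about the saddle point is left: where on the path between reactants and product does it stand? The transition state is early in all four members.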